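`[NH2:9][NH2:2].[H]/[N:3]=[N:4]/N`

Look at the ring in which everything happens: at the saddle point the reacting atoms N2, H2, N4, N3, H9 and N9 close a ring of six atoms. You can build it yourself from the two molecules. One is `[NH2:9][NH2:2]`, which carries H2 on N2 and H9 on N9. The other is `[H]/[N:3]=[N:4]/N`, where N3 and N4 are joined by a double bond and N4 bears an amino group.

What has to change? Two hydrogen atoms cross over. H2-N2 breaks and N4-H2 forms. H9-N9 breaks and N3-H9 forms. Read the products and you see what remains: N4-N3 drops to a single bond in `NNN`, and N2-N9 rises to a double bond in `[H]/N=N/[H]`.

The saddle point and the minima on both sides were optimised at B3LYP-D3(BJ)/def2-SVP in the gas phase. Every other level you meet today is a single point on those structures. Here is what stays open. How high is the barrier? And what does the number do when you hand the same structures to another level?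

One convention, so that you know what you are reading: barriers are counted from the separated molecules; unless something else is named they are given in electronic energy, in the gas phase, at B3LYP-D3(BJ)/def2-SVP.

Take the differences between levels before the barriers themselves. Which level stands nearest in name to the geometry's own? The one with the same basis set, and for it the calculation finds that, in electronic energy in the gas phase, the change from B3LYP-D3(BJ)/def2-SVP to B3LYP/def2-SVP//B3LYP-D3(BJ)/def2-SVP raises the barrier, counted from the separated molecules, by 4.1 kcal/mol. Then you turn to the remaining level, where, in electronic energy in the gas phase, the change from B3LYP-D3(BJ)/def2-SVP to ωB97M-V/def2-TZVP//B3LYP-D3(BJ)/def2-SVP raises the barrier, counted from the separated molecules, by 14.3 kcal/mol.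

Now the barriers, in the same order of levels. At the geometry's own level the transfer of the two hydrogen atoms has a barrier of 31.2 kcal/mol in electronic energy above the separated molecules at B3LYP-D3(BJ)/def2-SVP in the gas phase. The next level assigns this saddle point a barrier of 35.3 kcal/mol in electronic energy above the separated molecules at B3LYP/def2-SVP//B3LYP-D3(BJ)/def2-SVP in the gas phase. With the last level in the row you write down a barrier of 45.5 kcal/mol in electronic energy above the separated molecules at ωB97M-V/def2-TZVP//B3LYP-D3(BJ)/def2-SVP in the gas phase.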